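`CC[C:1](C)=[N+:7]=[N-:6].C1COC(C[C:5]#[CH:4])O1`

Five atoms make the ring of reacting atoms at the saddle point: C1, N7, N6, C4 and C5. Let us put the step on the board: `CC[C:1](C)=[N+:7]=[N-:6].C1COC(C[C:5]#[CH:4])O1>>CC[C@@:1]1(C)[N:7]=[N:6][CH:4]=[C:5]1CC1OCCO1`. The step drawn here, read from left to right, is a 1,3-dipolar cycloaddition of a diazo compound to an alkyne.

We read the left side slowly. C1 carries a methyl group and an ethyl group, and it is the carbon end of the diazo unit, joined to N7, with N6 at the end of the chain. N7 bears the formal positive charge, N6 the formal negative one. In the other molecule C4 is the terminal alkyne carbon with its hydrogen, and C5 carries a methylene group that leads to a ring with two oxygen atoms. Now the right side tells us what has to change. Two bonds form, C1-C5 and N6-C4, so the three atoms of the diazo chain and the two alkyne carbons close into a ring. C1-N7 drops to a single bond. C5-C4 is drawn triple on the left and double on the right. C1 stays bonded to its methyl and ethyl groups, and the side chain with the oxygen ring stays on C5.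

How high is the barrier to all this? And how far does that number differ from level to level? The saddle point and the minima on both sides were optimised at B3LYP-D3(BJ)/def2-SVP, and every other level we take up is a single point on those geometries. Unless something else is named, barriers are counted from the separated molecules and given in electronic energy, in the gas phase, at B3LYP-D3(BJ)/def2-SVP.

At the geometry's own level we write down an 8.3 kcal/mol barrier at B3LYP-D3(BJ)/def2-SVP in the gas phase, in electronic energy, above the separated molecules. Our first single point gives a 16.4 kcal/mol barrier at B3LYP/6-31G(d)//B3LYP-D3(BJ)/def2-SVP in the gas phase, in electronic energy, above the separated molecules. With a change of functional on the same basis set, the board gets a 10.6 kcal/mol barrier at M06-2X/6-31G(d)//B3LYP-D3(BJ)/def2-SVP in the gas phase, in electronic energy, above the separated molecules. The third single point brings an 11.1 kcal/mol barrier at ωB97X-D/def2-SVP//B3LYP-D3(BJ)/def2-SVP in the gas phase, in electronic energy, above the separated molecules. The last one changes only the basis set of the one before, and we note a 14.3 kcal/mol barrier at ωB97X-D/def2-TZVP//B3LYP-D3(BJ)/def2-SVP in the gas phase, in electronic energy, above the separated molecules.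

Now the reaction energies, in the same order. We begin with a -59.6 kcal/mol reaction energy at B3LYP-D3(BJ)/def2-SVP in the gas phase, in electronic energy, between the separate, relaxed molecules of the two sides. Beside it we put a -52.6 kcal/mol reaction energy at B3LYP/6-31G(d)//B3LYP-D3(BJ)/def2-SVP in the gas phase, in electronic energy, between the separate, relaxed molecules of the two sides. The next entry is a -64.6 kcal/mol reaction energy at M06-2X/6-31G(d)//B3LYP-D3(BJ)/def2-SVP in the gas phase, in electronic energy, between the separate, relaxed molecules of the two sides. Then comes a -66.0 kcal/mol reaction energy at ωB97X-D/def2-SVP//B3LYP-D3(BJ)/def2-SVP in the gas phase, in electronic energy, between the separate, relaxed molecules of the two sides. The column closes with a -59.6 kcal/mol reaction energy at ωB97X-D/def2-TZVP//B3LYP-D3(BJ)/def2-SVP in the gas phase, in electronic energy, between the separate, relaxed molecules of the two sides.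

Back to the barrier, and how each single point stands against the geometry's own level. Going from B3LYP-D3(BJ)/def2-SVP to B3LYP/6-31G(d)//B3LYP-D3(BJ)/def2-SVP, in electronic energy in the gas phase, raises the barrier, counted from the separated molecules, by 8.1 kcal/mol. For our second single point, going from B3LYP-D3(BJ)/def2-SVP to M06-2X/6-31G(d)//B3LYP-D3(BJ)/def2-SVP, in electronic energy in the gas phase, raises the barrier, counted from the separated molecules, by 2.3 kcal/mol. For the third, going from B3LYP-D3(BJ)/def2-SVP to ωB97X-D/def2-SVP//B3LYP-D3(BJ)/def2-SVP, in electronic energy in the gas phase, raises the barrier, counted from the separated molecules, by 2.8 kcal/mol. And for the last, going from B3LYP-D3(BJ)/def2-SVP to ωB97X-D/def2-TZVP//B3LYP-D3(BJ)/def2-SVP, in electronic energy in the gas phase, raises the barrier, counted from the separated molecules, by 6.0 kcal/mol.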